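How high is the barrier to joining the radical carbon of the substrate to acrylonitrile? The step as drawn is `c12c(cc(cc2N[C@H](N([CH2:7])S1(=O)=O)C(=O)O)Cl)Cl.[CH:4](=[CH2:6])C#N>>c12cc(cc(c1S(=O)(=O)N([C@H](C(=O)O)N2)[CH2:7][CH2:6][CH:4]C#N)Cl)Cl`. What happens here is an attack of a carbon radical on an alkene that bears an acceptor group. The substrate contains a six-membered ring built from two nitrogens, one sulfur and three carbons, fused to a benzene ring that bears two chlorines. The sulfur of that ring is a sulfonyl group, and the one saturated ring carbon carries a carboxylic acid group. C7 is a methylene carbon with an unpaired electron, bonded to the ring nitrogen that sits next to the sulfonyl sulfur. In the acrylonitrile, C6 is the methylene end of the double bond and C4 bears the cyano group. One bond forms, C7-C6, and as drawn none breaks. C6-C4 turns into a single bond, and the product shows its radical centre on C4, beside the cyano group. How close are C7 and C6 at the transition state, and how much has the double bond stretched there? The alkene carries a C6-C4 length of 1.33 Å at the path's start. Between the partners stands C7-C6 at 2.27 Å at the saddle point, alongside C6-C4 at 1.36 Å in the transition state. The two carbon-carbon bonds then appear as C7-C6 at 1.54 Å at the path's product end and C6-C4 at 1.49 Å at the path's product end. What does this step cost in energy? For the energies, the measure is gas-phase electronic energy, from the two partners' complex. Behind both energies and geometries stands OrbMol v2, which is a neural network potential. The calculation yields a 7.3 kcal/mol barrier. And where does the step finish? For the step as a whole, the computed value is a -27.5 kcal/mol reaction energy between the path's two minima. Just one starting conformer and arrangement of the partners was followed. The potential imitates ωB97M-V/def2-TZVPD.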